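The reading starts at the groups beside the bond that turns in this molecule: `c1(F)ccc(cc1)C(=O)/C=C/c1c([cH:1][c:5](-[c:8]2[cH:4]ccc[c:6]2[CH3:7])[c:3](c1)[O:9]C)OC`. Around C8-C5, C6 bears a methyl group, C4 bears a hydrogen, C3 bears a methoxy group and C1 bears a hydrogen. The ring holding C5 also carries a further methoxy group on the carbon after C1, and opposite C5 it carries a carbon chain with a carbon-carbon double bond leading to a ketone, whose carbonyl joins a fluorophenyl ring with fluorine opposite the carbonyl. The ring holding C8 carries only hydrogens elsewhere. The moving part is the bond C8-C5, about which the rings turn while every bond stays intact. The step is the passage of two joined aromatic rings through one plane. The labels H1, H7 and H4 mark the hydrogens on C1, on the methyl group of C6 and on C4, and O9 marks the oxygen on C3. The neural network potential OrbMol v2 yielded energies and coordinates.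

The forecaster took the flat form with C6 beside C1 as the kinder planar arrangement, since the substituents lay on opposite sides and each met only a hydrogen. The methyl group on C6 pressing against H1 was judged the costlier contact, for it was bulky and could not move aside. The contact of O9 with H4 was judged milder, as oxygen is small, its methyl could point away toward the far ring hydrogen, and H4 might even gain a little electrostatic comfort. In the crowded passage the forecaster pictured both rings splaying outward, the bond C8-C5 stretching and the rings bending a little, which would soften the sum. Conjugation regained in the flat form was counted as a further small offset, while the distant enone and fluorophenyl groups were dismissed as nearly irrelevant. The barrier estimate was then built as the methyl cost plus the smaller methoxy cost, trimmed by these offsets. For the start, the forecaster reasoned that the ortho groups would hold the rings well twisted, with the methyl dominating.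

The calculation followed the turn from minimum through saddle to minimum, and the geometry comes first. At the saddle point C6 faces C1 and C4 faces C3. The twist about C8-C5 reads 0° at the saddle, against about 70° in the form it leaves and about 70° in the form it reaches, and the torsion C6-C8-C5-C3 is 180° at the saddle. Where C6 passes C1, the nearest approach is H7···H1 at 1.89 Å; at the saddle point, where C4 meets C3, H4···O9 is down to 1.91 Å. At the saddle point C8-C5 stands at 1.51 Å; it is 1.49 Å in the form it leaves and 1.49 Å in the form it reaches. The angle C6-C8-C5 passes from 121° in the form it leaves to 125° at the transition state and to 121° in the form it reaches. The potential stands in for ωB97M-V with def2-TZVPD. For the twist at the start the forecast came to 62°, about 8° too narrow. The energies follow.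

Gas-phase electronic energy is meant, counted from the starting minimum, except where stated. The calculation locates a saddle point 13.4 kcal/mol above the start in electronic energy and gives 15.5 kcal/mol as the free energy of activation at 298 K (Grimme's treatment of low modes). The path was followed from a single starting conformer. Read against the forecast, the guess for the barrier in electronic energy, 9.5 kcal/mol, turned out 3.9 kcal/mol too low. Start and end carry the same drawing. The end lies at 0.0 kcal/mol in electronic energy against the start, which counts as level, and the free energy of the step at 298 K comes to -0.1 kcal/mol. A second flat form, C6 beside C3, was left out.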